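`CO[C:4]1=[C:8](O[Si](C)(C)C)[CH2:3][C:9](=O)[O:2][CH2:6]1>>CO[C:4]([C:8](O[Si](C)(C)C)=[CH2:3])=[CH2:6].O=[C:9]=[O:2]`

`COC(=O)[C:8]1=[C:4](OC)[CH2:6][O:2][C:9](=O)[CH2:3]1>>COC(=O)[C:8]([C:4](OC)=[CH2:6])=[CH2:3].O=[C:9]=[O:2]`

Each of the two reactions drawn here, read from left to right, is a retro-hetero-Diels-Alder loss of carbon dioxide from a 3,6-dihydro-2-pyranone to a diene.

Both reactions start from the same kind of six-membered ring, with one oxygen in the ring and a carbonyl group as a ring member. Walking round it, C3 is a methylene, C9 the carbonyl carbon, O2 the ring oxygen, C6 another methylene, and C4 and C8 the two carbons of the ring double bond. C4 carries a methoxy group in both molecules. The same two single bonds break in both reactions, C3-C9 and C6-O2. As drawn, C3-C8 rises to a double bond, C4-C6 rises to a double bond, O2-C9 rises to a double bond, and C8-C4 drops to a single bond.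

The one group that changes sits on C8. The trimethylsiloxy member has a trimethylsiloxy group there, attached through its oxygen, and the methoxycarbonyl member has a methoxycarbonyl group, attached through its carbonyl carbon. C8 is in neither breaking bond; it is bonded directly to C3, one end of C3-C9. Each reaction gives carbon dioxide, built from C9, O2 and the carbonyl oxygen, and an open-chain diene running C6, C4, C8, C3, with the methoxy group on C4 and the member's own group on C8.

At 1.0 kcal/mol or less a gap counts as too close to call; for either member a barrier is the height above the reactant at its lowest located minimum; the barriers are given in electronic energy, in the gas phase; one set of geometries, from B3LYP-D3(BJ)/def2-SVP, serves both levels.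

The trimethylsiloxy member comes to a barrier of 32.3 kcal/mol at B3LYP/def2-SVP, the methoxycarbonyl member to one of 47.6 kcal/mol: the trimethylsiloxy member has the lower barrier, by 15.3 kcal/mol.

For the trimethylsiloxy member the barrier at B3LYP-D3(BJ)/def2-SVP is 30.8 kcal/mol, for the methoxycarbonyl member it is 47.3 kcal/mol, a gap of 16.5 kcal/mol with the trimethylsiloxy member as the lower.

The barriers move by -1.5 kcal/mol for the trimethylsiloxy member and by -0.3 kcal/mol for the methoxycarbonyl member between B3LYP/def2-SVP and B3LYP-D3(BJ)/def2-SVP: the gap (the methoxycarbonyl member's barrier less the trimethylsiloxy member's) goes from +15.3 kcal/mol to +16.5 kcal/mol and so moves by 1.2 kcal/mol.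

Across 387 counted pairs of 306 reactions in this class, a barrier's move has a median size of 0.9 kcal/mol, a gap's move one of 0.4 kcal/mol, and eight of ten gaps move by no more than 1.0 kcal/mol; 253 of the pairs have a gap that is called at B3LYP/def2-SVP: at B3LYP-D3(BJ)/def2-SVP the order is kept in 236 of these, turned round in none and too close to call in 17; the count takes in this pair too.

When a further pair of the class is taken up, the gap at B3LYP-D3(BJ)/def2-SVP is usually found within 1.0 kcal/mol of the gap at B3LYP/def2-SVP; a barrier by itself moves by 0.9 kcal/mol in the median, at least twice as far as a gap (0.4 kcal/mol); these numbers are on the change of level alone, not on how true either level is.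

The gap of this pair moves by 1.2 kcal/mol, which lies beyond the 1.0 kcal/mol that covers eight cases of ten; and the order stands: the lower barrier is the trimethylsiloxy member's at B3LYP/def2-SVP and at B3LYP-D3(BJ)/def2-SVP.

How often such an estimate holds was counted on some computed cases of the class; for further cases it may hold less often.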